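Student: How do I get a number for the barrier of a proton jump inside this little ring before anything is computed for it?

Begin with the bonds. The reaction is `C[C@H:1]1C[NH:2][C@H]1C#N>>C[C-:1]1C[NH2+:2][C@H]1C#N`. In the reactant `C[C@H:1]1C[NH:2][C@H]1C#N` the drawing has a ring of four atoms: C1, a methylene carbon, N2 and the carbon that bears the cyano group. C1 carries a methyl group and the hydrogen H1. N2 carries one hydrogen of its own. In the product `C[C-:1]1C[NH2+:2][C@H]1C#N` H1 sits on the nitrogen. N2-H1 forms. C1-H1 breaks. The drawn product has a formal negative charge on C1 and a formal positive charge on N2, and nothing else in the skeleton is redrawn. C1 and N2 lie across the ring from one another, joined through either of the two remaining ring carbons. At the transition state the reacting atoms form a ring of four atoms. Which other reactions change the same two bonds, and what do their barriers say about this one? Hold that question for a moment, and look at the case itself.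

A word on conventions comes before the energies: what follows is electronic energy at ωB97M-V/def2-TZVP on geometries from B3LYP-D3(BJ)/def2-SVP in the gas phase wherever nothing else is named, with each barrier counted from the minimum at the reactant end of the path. How high is the climb for this molecule? For the hydrogen shift the calculation finds a barrier of 79.9 kcal/mol in electronic energy above the minimum at the reactant end of the path at ωB97M-V/def2-TZVP//B3LYP-D3(BJ)/def2-SVP in the gas phase. Where does the path end? The product side gives a reaction energy of 70.0 kcal/mol in electronic energy between the minima at the two ends of the path at ωB97M-V/def2-TZVP//B3LYP-D3(BJ)/def2-SVP in the gas phase. As for the place of the top along the path, the saddle point is late.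

Now back to your question, and to the relatives of this reaction. What do the members share?

The members of the class share this much: N2-H1 forms, and C1-H1 breaks, from one reactant molecule, in the data set of Grambow, Pattanaik and Green, computed anew at B3LYP-D3(BJ)/def2-SVP. Nothing else is shared by rule. The numbers of the class are counted over 52 of the reactions of this class from the data set of Grambow, Pattanaik and Green that we have computed anew, drawn by lot, each with a path of our own that joins its two ends.

The anchor is the median of the set, and the computed set has a median barrier of the class of 75.6 kcal/mol in electronic energy above the minimum at the reactant end of the path. How wide is the spread around it? One end is marked by a 10th-percentile barrier of the class of 64.9 kcal/mol. The other end is marked by a 90th-percentile barrier of the class of 88.3 kcal/mol. The energies of reaction can be asked about in the same way, and there the set has a median reaction energy of the class of 51.0 kcal/mol in electronic energy.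

What does that give for our molecule, if our molecule is kept out of the count? Here the class card's estimate of 75.3 kcal/mol for the barrier in electronic energy above the minimum at the reactant end of the path at ωB97M-V/def2-TZVP//B3LYP-D3(BJ)/def2-SVP in the gas phase, made without this reaction, came out 4.6 kcal/mol too low. How good is such a number across the set? The test by leaving out gives a mean absolute error of 8.9 kcal/mol for the card's own estimate of the barrier in electronic energy (the median of the other members), each member left out in turn.

The same trick works for geometry. Among the saddle points counted, one finds a median N2-H1 length of 1.18 Å at the transition states of the class and a median C1-H1 length of 1.39 Å. For the bond to nitrogen, the class card's estimate of 1.18 Å for N2-H1 at the transition state, made without this reaction, came out exactly right. For the bond to carbon, the class card's estimate of 1.39 Å for C1-H1 at the transition state, made without this reaction, came out 0.29 Å too short. The optimised saddle point of this reaction itself has 1.18 Å for N2-H1 and 1.68 Å for C1-H1 at the transition state.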